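`C[C:9]1=[CH:2][C@H:1](Cl)[O:6]1`

A chlorine atom and a hydrogen sit on C1, and a methyl group sits on C9, the two ring carbons bonded to O6 in the reaction `C[C:9]1=[CH:2][C@H:1](Cl)[O:6]1>>C[C:9](/[CH:2]=[CH:1]/Cl)=[O:6]`. The step drawn here, read from left to right, is a four-electron ring opening of a 2H-oxete. The reactant `C[C:9]1=[CH:2][C@H:1](Cl)[O:6]1` is a four-membered ring of O6, C9, C2 and C1, with a double bond between C9 and C2; C2 carries one hydrogen, and C1 is a stereocentre. The product `C[C:9](=[O:6])/[CH:2]=[CH:1]/Cl` is an open-chain ketone, with the methyl group on its carbonyl carbon C9 and the chlorine on the alkene carbon C1. The O6-C1 bond breaks. O6-C9 rises to a double bond, and C9-C2 drops to a single bond. C2-C1 rises to a double bond, with the chlorine and C9 drawn trans across it. The geometries are those optimised in the gas phase, and a solvent model enters by single-point energies on them; each barrier stands above the reactant at its lowest located minimum; all barriers rest on electronic energies from B3LYP-D3(BJ)/def2-SVP. This step has a barrier of 19.5 kcal/mol in a conductor-like polarizable continuum model of acetonitrile and one of 20.0 kcal/mol in the SMD (solvation model based on density) continuum model of acetonitrile; the shift with the change of model is +0.5 kcal/mol. Across the 318 steps counted in this class, the barrier shifts by a median of +0.3 kcal/mol, in eight of ten steps by +0.1 kcal/mol to +0.5 kcal/mol; this step is one of the counted; it lies at the upper edge of that span. Where a further step of this class comes in, add 0.3 kcal/mol to the value in the conductor-like model of acetonitrile, and the result estimates that step's barrier in the SMD model of acetonitrile; the margin on that is 0.2 kcal/mol, the farthest that the span runs from its median; what the margin covers is the shift's spread among the counted steps, not a model's error; at 0.2 kcal/mol the margin is over half of the median's 0.3 kcal/mol: the rule says which way the barrier shifts rather than how far. Carried out on this step, the rule gives 19.5 kcal/mol plus 0.3 kcal/mol, that is 19.8 kcal/mol, and the calculation in the SMD model of acetonitrile has 20.0 kcal/mol; the gap, 0.2 kcal/mol, lies inside the margin; had nothing been added, 0.5 kcal/mol would lie between the two.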